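`[CH:1]#[N+:9][CH2-:8].CS(=O)(=O)[C:4](C)=[CH2:2]`

Which bonds have to be made, and which broken, among C1, C2, C4, C8 and N9 in `[CH:1]#[N+:9][CH2-:8].CS(=O)(=O)[C:4](C)=[CH2:2]>>CS(=O)(=O)[C@:4]1(C)[CH2:8][N:9]=[CH:1][CH2:2]1`? The step drawn here, read from left to right, is a 1,3-dipolar cycloaddition of a nitrile ylide to an alkene. C1-C2 and C8-C4 are the two new bonds, and no bond breaks. C2-C4 drops to a single bond.

What does the ylide bring to the step? `[CH:1]#[N+:9][CH2-:8]` is an open chain of three heavy atoms, with N9 in the middle. C1 bears one hydrogen and is joined to N9 by a triple bond. N9 carries a formal positive charge and is joined to C8 by a single bond. C8 bears two hydrogens and a formal negative charge.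

What does the alkene bring? In `[CH2:2]=[C:4](C)S(C)(=O)=O`, C2 is a methylene end, with two hydrogens and a double bond to C4. C4 bears no hydrogen. Its two substituents are a methyl group and a methylsulfonyl group, attached through sulfur.

Which end meets which? The drawn labels pair the CH carbon of the ylide, C1, with the methylene end, C2. They pair the other ylide carbon, C8, with the substituted alkene carbon, C4.

What is new in the product, `C[C@:4]1(S(C)(=O)=O)[CH2:2][CH:1]=[N:9][CH2:8]1`? It has a ring of five atoms, four carbons and one nitrogen, and the formal charges are gone. The triple bond of the ylide appears here as a ring double bond to N9. C4 is a stereocentre, drawn in one configuration, and bears four non-hydrogen substituents: the methyl group, the methylsulfonyl group and the two ring carbons C2 and C8.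

On geometries from B3LYP-D3(BJ)/def2-SVP throughout: electronic energies in the gas phase, with barriers from the complex of the two partners. A complex of the two molecules lies 6.4 kcal/mol below them at M06-2X/def2-TZVP, and the saddle point 0.6 kcal/mol below them: counted from the separated molecules the barrier would be negative, so the barriers here count from the complex. This step's barrier is 5.8 kcal/mol at M06-2X/def2-TZVP and 5.6 kcal/mol at ωB97M-V/def2-TZVP: it moves by -0.2 kcal/mol. That move has a median of 0.0 kcal/mol in its class (193 steps computed alike) and runs from -0.3 kcal/mol to +0.5 kcal/mol in eight of ten: this step lies inside that span. A small median move, 0.0 kcal/mol: what counts on a next step of this class computed alike is the allowance, 0.5 kcal/mol around the barrier at M06-2X/def2-TZVP with the median added: it held in eight of ten or more of these steps. For this step too the sum came within the allowance: 5.8 kcal/mol, 0.2 kcal/mol from its barrier at ωB97M-V/def2-TZVP; with nothing added the two barriers lie 0.2 kcal/mol apart; this step is itself among the 193 steps counted.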